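`C[B:2](C)[CH2:7][C:5](C1CC1)=[O:1]`

Two methyl groups and the methylene carbon C7 sit on the boron atom B2 of `C[B:2](C)[CH2:7][C:5](C1CC1)=[O:1]`, and C7 is joined in turn to the carbonyl carbon C5, which also bears a cyclopropyl group and the carbonyl oxygen O1. The reaction as drawn is `C[B:2](C)[CH2:7][C:5](C1CC1)=[O:1]>>C[B:2](C)[O:1][C:5](C1CC1)=[CH2:7]`. As drawn, from left to right, this step is a 1,3-shift of boron from carbon to oxygen in an alpha-boryl ketone.

Boron is three-coordinate as drawn: its three bonds all go to carbon, and no oxygen is attached to it. C7 carries two hydrogens besides B2 and C5, while C5 carries no hydrogen. O1 is bonded to C5 alone, through the double bond of the ketone, and no atom of the reactant bears a formal charge. The reacting atoms thus form a chain, B2, C7, C5, O1, with B2 and O1 at its two ends and no bond between them. Reactant and product contain the same atoms, so the step joins two isomers. One bond forms and one breaks along this chain, and two change their order. B2-O1 forms and joins the two ends of the chain. B2-C7 breaks, and C7 is left bonded to C5 and its two hydrogens. C7-C5 rises to a double bond, and C5-O1 drops to a single bond. What is new in `C[B:2](C)[O:1][C:5](C1CC1)=[CH2:7]` is a boron-oxygen bond and a terminal methylene carbon doubly bonded to C5. The two methyl groups on B2 and the cyclopropyl group on C5, a three-membered carbon ring, appear on both sides, and none of their bonds stands among those that change.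

Geometries from B3LYP-D3(BJ)/def2-SVP; on them electronic energies in the gas phase, barriers from the reactant at its lowest located minimum. This step's barrier reads 9.0 kcal/mol at M06-2X/def2-TZVP and 9.4 kcal/mol at ωB97M-V/def2-TZVP, a move by +0.4 kcal/mol. Among the 41 steps of its class computed alike the median move is +0.5 kcal/mol; between +0.1 kcal/mol and +1.0 kcal/mol lie eight of ten: this step lies inside that span. The class's median move, +0.5 kcal/mol, is small: what counts on a next step of this class computed alike is the allowance: the barrier at M06-2X/def2-TZVP with the median added came within 0.5 kcal/mol of the barrier at ωB97M-V/def2-TZVP in eight of ten or more of these steps. On this step itself 9.0 kcal/mol with the median added gives 9.5 kcal/mol, 0.1 kcal/mol from the 9.4 kcal/mol at ωB97M-V/def2-TZVP: within that allowance; without the median added the miss is 0.4 kcal/mol; this step is one of the 41 steps counted.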